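What does the barrier of `C#[C:6][CH:4](C)[NH:3]C=O>>C/[C-:4]=[NH+:3]/C=O.C#[CH:6]` come to in two kinds of calculation, and what do I allow for on a next step like it?

Start with the bonds to make and break: C6-H4 has to form, while C4-H4 and C4-C6 have to break. Both breaking bonds are at C4, and C6-H4 joins the two atoms that part from C4. This step is classed by the bonds that change in it: a carbon-hydrogen bond forms, a carbon-carbon bond breaks, a carbon-hydrogen bond breaks and a carbon-nitrogen single bond becomes a double bond; the other members are steps that start from one molecule, taken from two public data sets and computed anew, that share this pattern. The sorting looks at the changing bonds and at which of them share an atom, at nothing beyond in the molecule; the members hold up to 10 non-hydrogen atoms.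

Now the molecules themselves. The reactant, `C#[C:6][CH:4](C)[NH:3]C=O`, is a formamide. C4 carries four groups: H4, a methyl group, the ethynyl group through C6, and N3. N3 carries its own hydrogen and the formyl group. C6 is the inner carbon of the carbon-carbon triple bond, and the other carbon of that triple bond carries a terminal hydrogen.

The one reactant gives two molecules. One is acetylene, `C#[CH:6]`, in which C6 now bears the former H4. The other is `C/[C-:4]=[NH+:3]/C=O`, in which C4-N3 rises to a double bond, with a formal negative charge on C4 and a formal positive charge on N3.

Both barriers are electronic energies in the gas phase, counted from the minimum at the reactant end of the path, on geometries from B3LYP-D3(BJ)/def2-SVP. +0.2 kcal/mol: by so much this step's barrier moves from B3LYP/def2-SVP, 86.3 kcal/mol, to B3LYP-D3(BJ)/def2-SVP, 86.5 kcal/mol. That move has a median of 0.0 kcal/mol in its class (94 steps computed alike) and runs from -0.5 kcal/mol to +0.4 kcal/mol in eight of ten: this step lies inside that span. A small median move, 0.0 kcal/mol: the allowance is what to mind; take the barrier at B3LYP/def2-SVP of a next step computed alike and add the median of its class; the barrier at B3LYP-D3(BJ)/def2-SVP should lie within 0.5 kcal/mol of that: it held in eight of ten or more of these steps. This step's own barriers, 86.3 kcal/mol at B3LYP/def2-SVP and 86.5 kcal/mol at B3LYP-D3(BJ)/def2-SVP, differ by 0.2 kcal/mol; with the median added the sum reads 86.3 kcal/mol and misses by 0.2 kcal/mol: within the allowance. This step is one of the 94 steps counted.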